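The first thought on seeing the structures goes to the methyl end of the chain: `Fc1cc(F)cc(/[N:5]=[CH:6]/[CH:9]=[CH:4]\[CH3:7])c1>>Fc1cc(F)cc([NH:5]/[CH:6]=[CH:9]\[CH:4]=[CH2:7])c1`. As drawn, from left to right, this step is a [1,5] sigmatropic shift of hydrogen from a methyl group, cis to the imine carbon and facing the lone pair of nitrogen, to the nitrogen of a 1-azadiene, giving a dienamine.

Which bonds have to change? Read from the drawing, H7 leaves C7 and lands on N5, so the H7-C7 bond breaks and the H7-N5 bond forms. The double bonds move along the chain: C6-N5 and C4-C9 drop to single bonds, while C7-C4 and C9-C6 rise to double bonds. The aryl ring with its two fluorine atoms stays on N5 on both sides of the arrow.

How high should the climb be? The forecaster reasoned that a strong carbon-hydrogen bond would have to give way on the path. It reasoned that nitrogen should ease the transfer through its lone pair and its electronegativity. The forecaster judged that the fluorine-bearing aryl group would make nitrogen a poorer acceptor while helping the product by conjugation, and that its net effect on the barrier would be small. It guessed a figure for the barrier from these points.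

Where should the transition state lie along the path? The forecaster assumed that the conjugated imine would lie below its dienamine partner. The step should therefore cost energy, and the transition state should then lie past the midpoint. The forecaster concluded that it would be late. It expected the hydrogen to stand closer to nitrogen than to carbon there, and it guessed a length for each of the two bonds.

What do the energies look like? Here the level is M06-2X/def2-TZVP//B3LYP-D3(BJ)/def2-SVP in the gas phase, energies are told in electronic energy with zero-point energy and a barrier is measured from the reactant at its lowest located minimum, save where something else is named. For the step as a whole the calculation has a reaction energy that comes to 1.3 kcal/mol between the reactant and the product, each at its lowest located minimum, in electronic energy with zero-point energy at M06-2X/def2-TZVP//B3LYP-D3(BJ)/def2-SVP in the gas phase. For the climb it finds a barrier that comes to 27.4 kcal/mol above the reactant at its lowest located minimum, in electronic energy with zero-point energy at M06-2X/def2-TZVP//B3LYP-D3(BJ)/def2-SVP in the gas phase. The blind forecast of 35.0 kcal/mol for the barrier in electronic energy with zero-point energy above the reactant at its lowest located minimum at M06-2X/def2-TZVP//B3LYP-D3(BJ)/def2-SVP in the gas phase was 7.6 kcal/mol too high.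

What kind of saddle point is this? The optimised structure has a single imaginary frequency of 1838i cm-1, and the path runs in one stage. Of the stretching of the two forming and breaking bonds in the imaginary mode, H7-N5 makes up 53%.

Where does the hydrogen stand between its two neighbours? The breaking bond runs from H7-C7 at 1.10 Å at the reactant end of the path to H7-C7 at 1.39 Å at the transition state. The forecast of 1.40 Å for H7-C7 was 0.01 Å too long, which counts as a hit. For the forming bond the calculation gives H7-N5 at 1.01 Å at the product end of the path and H7-N5 at 1.34 Å at the transition state. The forecast of 1.30 Å for H7-N5 was 0.04 Å too short, which counts as a hit.

What do the electrons say about the same structure? Charges are IAO charges and bond orders are Wiberg bond orders in the IAO basis, at B3LYP-D3(BJ)/def2-SVP. The two bonds to the moving hydrogen show H7-C7 with a bond order of 0.45 at the transition state and H7-N5 with a bond order of 0.43. The carbon end of the chain has C7-C4 with a bond order of 1.36 and C4-C9 with a bond order of 1.47. The nitrogen end has C9-C6 with a bond order of 1.36 and C6-N5 with a bond order of 1.48. The moving atom goes from H7 with a charge of 0.16 e at the reactant end of the path to H7 with a charge of 0.21 e at the transition state. The carbon it leaves goes from C7 with a charge of -0.39 e at the reactant end of the path to C7 with a charge of -0.45 e at the transition state. The nitrogen goes from N5 with a charge of -0.27 e at the reactant end of the path to N5 with a charge of -0.24 e at the transition state.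

How far along the path does the transition state stand? H7-C7 stands at 52% of its change in bond order, and H7-N5 stands at 48% of its change in bond order. On average the two forming and breaking bonds stand at 50% of their change in bond order. The blind forecast that the transition state would be late does not hold: the transition state is central.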